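Two groups sit on the reacting carbons in `CC(=O)[C:9]#[N+:1][O-:8].OC[C:5]#[CH:7]>>CC(=O)[c:9]1[n:1][o:8][cH:7][c:5]1CO`: an acetyl group on C9 and a hydroxymethyl group on C5. As drawn, from left to right, this step is a 1,3-dipolar cycloaddition of a nitrile oxide to an alkyne.

On the left stands `CC(=O)[C:9]#[N+:1][O-:8]`, the nitrile oxide, a chain of three atoms, C9, N1 and O8, with a triple bond between C9 and N1. As drawn, N1 carries a formal positive charge and O8 a formal negative charge. The only other neighbour of C9 is the carbonyl carbon of the acetyl group. Its partner, `[CH:7]#[C:5]CO`, is propargyl alcohol, a terminal alkyne with a triple bond between C5 and C7. C7 carries one hydrogen, and C5 carries the methylene of the alcohol, whose oxygen bears the hydroxyl hydrogen. On the right stands `CC(=O)[c:9]1[n:1][o:8][cH:7][c:5]1CO`, an isoxazole, a five-membered ring with no formal charges. Two bonds are new: C9-C5 forms between the two carbons that bear the substituents, and O8-C7 forms between the oxide oxygen and the hydrogen-bearing end of the alkyne. No bond is gone outright. The triple bonds C9-N1 and C5-C7 of the left side appear as double bonds in the ring, where N1 stands directly bonded to O8.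

Both levels are run on one set of geometries, from B3LYP-D3(BJ)/def2-SVP; reaction energies are differences between the separate, relaxed molecules of the two sides; the energies are electronic, in the gas phase. This step's reaction energy reads -89.3 kcal/mol at B3LYP-D3(BJ)/def2-SVP and -91.2 kcal/mol at ωB97M-V/def2-TZVP: the reaction energy shifts by -1.9 kcal/mol. For this class (231 counted steps), the median shift is -3.5 kcal/mol, with eight of ten between -4.5 kcal/mol and -2.6 kcal/mol; this step, one of those counted, lies over that span. As to a further step of the class, the estimate of the reaction energy at ωB97M-V/def2-TZVP is the value at B3LYP-D3(BJ)/def2-SVP less 3.5 kcal/mol, give or take 1.0 kcal/mol, that span's farthest reach from its median; what the margin covers is the shift's spread among the counted steps, not the error of either level. For this step the rule yields -89.3 kcal/mol less 3.5 kcal/mol, that is -92.8 kcal/mol, against -91.2 kcal/mol at ωB97M-V/def2-TZVP; the two values lie 1.6 kcal/mol apart, outside the margin.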